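`[OH:5][CH2:2][CH2:4][CH3:6]`

Let us chalk up the ring: H5, O5, C2, C4, C6 and H6, six atoms closed into one loop at the transition state. Around that loop C6-H6, C4-C2 and O5-H5 break, H6-H5 forms, and C6-C4 and C2-O5 each rise to a double bond. The hydrogen member, `[CH3:6][CH2:4][CH2:2][OH:5]`, comes apart into `C=C`, `C=O` and `[H][H]`.

Now we change one thing. In `NC(=O)[CH2:6][CH2:4][CH2:2][OH:5]` a carbamoyl group replaces a hydrogen on C6, and H6 stays in place; the group ends up on `C=CC(N)=O`. The change sits directly on a reacting atom, one that loses a bond. What happens to the barrier? Which bonds of the ring differ at the transition state, and how far along the ring do we find a difference?

For the energies, energies are given in electronic energy at ωB97M-V/def2-TZVP//B3LYP-D3(BJ)/def2-SVP in the gas phase, unless something else is named, and a barrier is counted from the minimum at the reactant end of the path. In the calculation, from the hydrogen member to the carbamoyl member the barrier in electronic energy above the minimum at the reactant end of the path at ωB97M-V/def2-TZVP//B3LYP-D3(BJ)/def2-SVP in the gas phase goes down by 1.4 kcal/mol, from 92.1 kcal/mol to 90.7 kcal/mol.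

Now the two transition states, and for how far a bond has come, by bond order is meant the Wiberg bond order in the IAO basis, at B3LYP-D3(BJ)/def2-SVP. The optimised saddle points have lengths of 0.88 Å for H6-H5 and 1.62 Å for C6-H6 and 2.23 Å for C4-C2 and 1.40 Å for O5-H5 at the transition state of the hydrogen member, and lengths of 0.88 Å for H6-H5 and 1.66 Å for C6-H6 and 2.17 Å for C4-C2 and 1.42 Å for O5-H5 at the transition state of the carbamoyl member. We begin at the atom that carries the group: how does C6-H6 compare between the two? C6-H6 at the transition state of the carbamoyl member, 1.66 Å, is longer than that bond at the transition state of the hydrogen member, 1.62 Å. One atom along the ring stands C4, and the bond to ask about is C4-C2. C4-C2 at the transition state of the carbamoyl member, 2.17 Å, is shorter than that bond at the transition state of the hydrogen member, 2.23 Å. For the rest of the ring, the two members are about the same in the H6-H5 distance, the O5-H5 distance, the mean share of their change in bond order that the four forming and breaking bonds have made and the synchronicity, all at the transition state.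

Within each member, how do the two breaking bonds to hydrogen stand against each other? At the transition state of the hydrogen member, C6-H6 and O5-H5 are about equally far along, and at the transition state of the carbamoyl member, C6-H6 and O5-H5 are about equally far along. The carbamoyl member offers one other pairing, of the carbon-carbon bond that breaks with the bond that forms between the two hydrogens: at the transition state of the carbamoyl member, C4-C2 and H6-H5 are about equally far along.

Where on the path do these saddle points stand? The transition state is late in both members. Then the end of the step, where in the calculation the reaction energy in electronic energy between the minima at the two ends of the path at ωB97M-V/def2-TZVP//B3LYP-D3(BJ)/def2-SVP in the gas phase for the carbamoyl member, 51.5 kcal/mol, is lower than that for the hydrogen member, 55.7 kcal/mol.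

Does the C4-C2 distance at the transition state go along with the barrier here?

In this pair the lower barrier in electronic energy above the minimum at the reactant end of the path at ωB97M-V/def2-TZVP//B3LYP-D3(BJ)/def2-SVP in the gas phase goes with the shorter C4-C2 distance at the transition state.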